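`O=[C:3]1[CH2:5][CH:8]=[C:9](F)[C@@H:1](c2ccccc2)[O:7]1`

Groups first. C9 carries a fluorine. C1 carries a phenyl group and one hydrogen, and it is the one stereocentre in the molecule. C8 next to the fluorine-bearing carbon has a single hydrogen, and C5 is a methylene carbon with two hydrogens. C3 is a carbonyl carbon, and O7 is the ring oxygen on it, so C3, O7 and the carbonyl oxygen make up an ester group built into the ring. Labelled, the reactant reads `O=[C:3]1[CH2:5][CH:8]=[C:9](F)[C@@H:1](c2ccccc2)[O:7]1`. Walking round the ring: C3, C5, C8, C9, C1, O7, then back to C3. So `O=[C:3]1[CH2:5][CH:8]=[C:9](F)[C@@H:1](c2ccccc2)[O:7]1` is a six-membered cyclic ester, with five ring carbons and one ring oxygen. The ring's carbon-carbon double bond lies between C8 and C9, which puts the fluorine directly on it. C1 stands between that alkene carbon and the ring oxygen, and C5 stands between the other alkene carbon and the carbonyl carbon.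

The whole change in one line: `O=[C:3]1[CH2:5][CH:8]=[C:9](F)[C@@H:1](c2ccccc2)[O:7]1>>O=[C:3]=[O:7].F/[C:9]([CH:8]=[CH2:5])=[CH:1]/c1ccccc1`. Two bonds break in this step. C5-C3 breaks, which cuts the methylene carbon from the carbonyl carbon, and C1-O7 breaks, which cuts the ring oxygen from the phenyl-bearing carbon. The ester fragment leaves as carbon dioxide, `O=[C:3]=[O:7]`, where O7-C3 rises to a double bond. The four carbons left behind stay a chain and become the diene `[CH2:5]=[CH:8]/[C:9](F)=[CH:1]\c1ccccc1`: C5-C8 rises to a double bond, C8-C9 drops to a single bond, and C9-C1 rises to a double bond. In the diene, C5 is the bare methylene end and C8 keeps its one hydrogen. The fluorine stays on C9, now an inner carbon of the diene. The phenyl group stays on C1, the other end, which keeps its hydrogen. The stereocentre at C1 is gone, and the diene is drawn with fluorine and phenyl on opposite sides of the new double bond at C1.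

A card of this reaction's class is counted over 53 reactions that we have computed ourselves, each with a path that joins its two ends; each is, as drawn, a retro-hetero-Diels-Alder loss of carbon dioxide from a 3,6-dihydro-2-pyranone to a diene; all of them are computed here along the path that forms the new stereogenic double bond in the (E) form, and start from a 3,6-dihydro-2-pyranone with groups at position 6 and on the double bond. A barrier counts from the minimum at the reactant end of the path; all energies are electronic, at ωB97M-V/def2-TZVP//B3LYP-D3(BJ)/def2-SVP in the gas phase. On the card the middle eight tenths of the barriers run from 36.3 kcal/mol to 50.2 kcal/mol, around a median of 40.6 kcal/mol. With each member left out in turn, the median of the others misses its barrier by 4.9 kcal/mol on the mean and comes within two kcal/mol for 21% of them. The card's estimate for this reaction, made without it, comes to 40.5 kcal/mol. Its calculated barrier is 47.8 kcal/mol. That lies inside the span of the card's middle eight tenths. The estimate is 7.3 kcal/mol too low; this miss is larger than the card's mean error, 4.9 kcal/mol. At the saddle point, for C5-C3 eight of ten of the card's reactions have 1.69 Å to 1.81 Å, the card estimates 1.74 Å, and the calculation gives 1.75 Å; for C1-O7 eight of ten of the card's reactions have 2.20 Å to 2.26 Å, the card estimates 2.23 Å, and the calculation gives 2.25 Å. The saddle point is central, judged by how far the bond changes have come.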